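`[H]/N=C(/N)[N+:8](O)([O-:9])[CH3:7]`

Start at the nitrogen N8 and read off what sits on it. You find four groups: a methyl group with its carbon C7, a hydroxyl group, an oxygen O9 that bears nothing else, and a carbon that carries an amino group and an imino group. Here is the step as drawn: `[H]/N=C(/N)[N+:8](O)([O-:9])[CH3:7]>>[H]/N=C(/N)[N:8](O)[O:9][CH3:7]`. The steps of one class all share one pattern of changing bonds between the same elements; in this step a carbon-oxygen bond forms and a carbon-nitrogen bond breaks; the members are steps that start from one molecule, taken from a public data set and computed anew. Membership goes by the changing bonds and by which of them share an atom, not by what else the molecule bears; the largest member has 10 non-hydrogen atoms.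

What do the formal charges look like in this reactant? N8 carries a positive charge and its neighbour O9 a negative one, and the molecule as a whole is neutral. Which atoms react? You need three of them: C7, N8 and O9. Which bond is lost? C7-N8 breaks, and that takes the methyl group off the charged nitrogen. Which bond is new? C7-O9 forms in the same step. What is new in the product? O9 now bears the methyl group, as a methoxy group on N8, while N8 has three bonds and neither atom carries a formal charge. And what do the reacting atoms form at the saddle point? There C7, N8 and O9 form a ring of three atoms.

In this class one molecule passes through the saddle point; level, geometries and harmonic frequencies: B3LYP-D3(BJ)/def2-SVP, gas phase; both barriers count from the minimum at the reactant end of the path. At absolute zero the vibrations still hold energy, the zero-point energy; its change up to the saddle point corrects the electronic barrier. A correction of -2.3 kcal/mol leads from this step's barrier of 66.7 kcal/mol in electronic energy to 64.4 kcal/mol with zero-point energy. The class is counted over 137 steps: their median correction is -2.1 kcal/mol, and four in five of them fall between -2.7 kcal/mol and -0.9 kcal/mol; the step told here lies inside that range. A margin of 1.2 kcal/mol around the electronic barrier less 2.1 kcal/mol took in at least four in five of these steps: keep it for a further step. Here: 66.7 kcal/mol less 2.1 kcal/mol leaves 64.6 kcal/mol, against 64.4 kcal/mol computed: 0.2 kcal/mol apart, inside the margin.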